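Notes on one step. What the forecaster could see: the structures, the bonds that change, the level, the medium and the question asked. What it could not see: any number from the calculation. The reaction as drawn: `c1([N+](=O)[O-])ccc(/C=N/NC(c2cc[c:6](c(N)c2)[O-:8])=O)o1.C[CH2:4][Br:3]>>Nc1cc(C(=O)N/N=C/c2ccc(o2)[N+]([O-])=O)cc[c:6]1[O:8][CH2:4]C.[Br-:3]`. The step is a halide displacement at carbon by an aryloxide.

On the left, O8 sits on C6 and carries the formal negative charge. The ring carbon next to C6 bears the amino group. The ring carbon opposite C6 bears the acyl hydrazone chain, which carries a nitrofuran ring. C4 is the methylene carbon of the bromoethane, bonded to Br3 and a methyl group. Across the arrow O8-C4 forms and C4-Br3 breaks, which leaves bromide on its own.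

The forecaster reasoned that the negative charge on O8 would spread into the ring, and mistakenly took it to spread onward through the hydrazone group toward the nitrofuran, though resonance carries it only as far as the carbonyl oxygen. It reasoned that this large anion should hold its charge well and that O8 should be a weaker base than in a simple aryloxide. The forecaster assumed that attraction between the bare anion and the bromoethane would pull the electronic energy of the saddle point toward that of the separated reactants. It concluded that the electronic barrier should lie somewhat above them. The forecaster expected the methyl group on C4 to raise the barrier slightly. Joining two molecules into one should then add a free-energy cost on top of that electronic barrier. The forecaster pictured a transition state somewhat early to central. It expected C4-Br3 to be clearly stretched and O8-C4 to remain long.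

Now the calculation. Coordinates and energies are those of a neural network potential named OrbMol v2. Values are gas-phase free energy (Grimme's treatment of low modes, 298 K, 1 atm), counted from the separated molecules, if nothing else is said.

How high is the step? The climb comes out as a 19.9 kcal/mol barrier, and the blind guess of 17.0 kcal/mol for the barrier came out 2.9 kcal/mol too low. The path was traced from a single initial conformer.

On to the shape of the saddle point. GFN2-xTB yielded both the charges and the Wiberg bond orders. The atoms O8, C4 and Br3 make an angle O8-C4-Br3 of 164° at the saddle. The forming bond has a bond order of 0.32 for O8-C4 at the saddle point, and the breaking one has a bond order of 0.53 for C4-Br3. On the ring side, the link between C6 and O8 shows a bond order of 1.35 for C6-O8. In the same picture, the substrate has given up charge at the saddle point, and the bromoethane has taken up charge at the saddle point.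

Now the lengths, beginning with the carbon-bromine bond. The reactant has a C4-Br3 length of 1.98 Å at the reactant end of the path. The saddle point has C4-Br3 at 2.45 Å at the transition state. The guess of 2.38 Å for C4-Br3 lay 0.07 Å too short.

The carbon-oxygen bond, for its part, shows an O8-C4 length of 1.44 Å at the path's end. The saddle point has O8-C4 of length 2.04 Å at the saddle point. The forecast of 2.00 Å for O8-C4 was 0.04 Å too short. The potential stands in for ωB97M-V with def2-TZVPD.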